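Notes on one step, as drawn: `COC[C:2]#[C:1][C:9]1([O:6][S:7]C)CCCC1>>COC[C:2](=[C:1]=[C:9]1CCCC1)[S@@:7](C)=[O:6]`.

On seeing these structures the forecaster pictured S7, O6, C9, C1 and C2 closing into one cyclic transition state.

As drawn, from left to right, this step is a [2,3]-sigmatropic rearrangement of a propargylic sulfenate to an allenyl sulfoxide.

Reading the drawing atom by atom: C9 belongs to a ring of five carbons and carries both O6 and the alkyne carbon C1. O6 is bonded to S7, and S7 carries a methyl group. C1 is triple-bonded to C2, and C2 carries the methoxymethyl group. Going across, C2-S7 forms and C9-O6 breaks. The product has C1-C9 and O6-S7 drawn as double bonds, and C2-C1 drawn as a double bond in place of the triple one, so the allene and the sulfoxide both appear on the right-hand side.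

The forecaster reasoned that C9-O6 would loosen while a sulfur lone pair would reach across to C2. The forecaster argued that a large, soft sulfur would leave C2-S7 still long at the saddle point. It expected C9-O6 to have stretched only moderately, given how short and strong that bond should be in the reactant. The forecaster reasoned that a weak sulfur-oxygen single bond would give way to a much stronger sulfur-oxygen double bond. It concluded that the step should be clearly exothermic, so the transition state should come early. The forecaster thought the ring carbons at C9 should stabilise any partial positive character there as the oxygen left. It reasoned that the alkyne geometry should add somewhat to the barrier. The forecaster concluded with a single figure for that barrier and a length for each of the two bonds.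

Now to the calculation. Unless something else is named, barriers are counted from the reactant at its lowest located minimum and given in electronic energy, in the gas phase, at ωB97M-V/def2-TZVP//B3LYP-D3(BJ)/def2-SVP. The calculation finds a barrier that comes to 20.7 kcal/mol in electronic energy above the reactant at its lowest located minimum at ωB97M-V/def2-TZVP//B3LYP-D3(BJ)/def2-SVP in the gas phase. The blind forecast of 16.0 kcal/mol for the barrier in electronic energy above the reactant at its lowest located minimum at ωB97M-V/def2-TZVP//B3LYP-D3(BJ)/def2-SVP in the gas phase turned out 4.7 kcal/mol too low.

Next the geometry of that saddle point, one bond at a time. C2-S7 is the bond being made. The path takes this bond to a C2-S7 distance of 1.86 Å at the product end of the path, and the optimised saddle point has a C2-S7 distance of 2.44 Å at the transition state. The forecast of 2.50 Å for C2-S7 turned out 0.06 Å too long, which counts as a hit.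

C9-O6 is the bond being lost. The starting structure has a C9-O6 distance of 1.45 Å at the reactant end of the path, and the saddle point has a C9-O6 distance of 1.93 Å at the transition state. The forecast of 1.95 Å for C9-O6 turned out 0.02 Å too long, which counts as a hit.

What moves across the saddle? The motion comes with a single imaginary frequency of 268i cm-1. C2-S7 makes up 36% of the stretching of the two forming and breaking bonds in the imaginary mode, and C9-O6 makes up 64% of the stretching of the two forming and breaking bonds in the imaginary mode.

Charges and bond orders come next. By bond order is meant the Wiberg bond order in the IAO basis, by charge the IAO charge, at B3LYP-D3(BJ)/def2-SVP. Oxygen carries -0.51 e on O6 at the reactant end of the path and -0.68 e on O6 at the transition state. Sulfur carries 0.32 e on S7 at the reactant end of the path and 0.61 e on S7 at the transition state.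

At the saddle point the calculation has C2-S7 with a bond order of 0.30 and C9-O6 with a bond order of 0.45. The remaining ring bonds stand at C1-C9 with a bond order of 1.33, O6-S7 with a bond order of 1.10 and C2-C1 with a bond order of 2.38. C2-S7 has made 38% of its change in bond order, and C9-O6 has made 51% of its change in bond order. The two forming and breaking bonds have made 45% of their change in bond order on average. Along the path the bonds change in one stage.

That leaves the position of the transition state on the path. The blind forecast that the transition state would be early does not hold: this is a central transition state.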